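Notes to self on this selenium step. Reactant end of the path, no bond has started to change, and there is one molecule to look at: `CC(C)C[CH2:5][CH2:4][Se@@:6](C)=[O:2]`. Se6 carries three groups as drawn: a methyl group, the oxygen O2 on a double bond, and the carbon chain through C4. The drawing also gives Se6 a defined configuration. From Se6 the chain runs to C4, on to C5, on through one further methylene, and ends at a carbon with two methyl groups. Everything is drawn neutral, with no formal charges anywhere.

Now the whole step as drawn: `CC(C)C[CH2:5][CH2:4][Se@@:6](C)=[O:2]>>CC(C)C[CH:5]=[CH2:4].C[Se:6][OH:2]`.

The step drawn here, read from left to right, is a selenoxide syn elimination.

The right-hand side holds two molecules, the alkene `[CH2:4]=[CH:5]CC(C)C` and the selenium product `C[Se:6][OH:2]`. Going through it atom by atom: H5 starts on C5 and ends on O2, so H5-O2 is the new bond and H5-C5 breaks. C4-Se6 breaks as well, and that takes the carbon chain off selenium. C5-C4 rises to a double bond, the single link of the reactant becoming the double bond of the alkene. Count for the step: one bond forms, two break, two change order (C5-C4 and Se6-O2).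

The atoms at work are C4, C5, Se6, O2 and H5. In the reactant they lie along a connected line: O2 on Se6, Se6 on C4, C4 on C5, C5 holding H5. The new bond H5-O2 joins the two ends of that line.

What sits on the reacting atoms: C4 bears two hydrogens beside Se6 and C5, and no other group. C5 bears H5, a second hydrogen, C4 and the isobutyl group, whose branch carbon stands one carbon removed from C5. Apart from Se6 there is no heteroatom on the chain. Se6 keeps its methyl group and O2 throughout. O2 is drawn with a double bond to Se6 in the reactant and a single bond to Se6 in the product, where it also carries H5. In the alkene, C4 is the methylene end, and C5 carries one hydrogen and the isobutyl group.

Energies are electronic, at B3LYP-D3(BJ)/def2-SVP in the gas phase, counted from the minimum at the reactant end of the path; how far a bond has come means the share made of its change in Wiberg bond order between the path's two ends. This step's barrier is 18.7 kcal/mol and its reaction energy -6.7 kcal/mol. At the saddle point H5-O2 measures 1.30 Å (bond order 0.39), H5-C5 measures 1.31 Å (bond order 0.49) and C4-Se6 measures 2.50 Å (bond order 0.45). On the mean the three forming and breaking bonds have come 47% of their way at the saddle point; the 35 steps of its class computed alike show a median of 46%, eight of ten between 44% and 48%: this step lies at the upper edge of that span, within a point of its end. These steps split at their median reaction energy, -6.7 kcal/mol: the more downhill half has its saddle points at a median of 46%, the other half at 47%: within a point of each other: in this class the two halves do not part; this step is of the more downhill half. Its class beside two others computed alike, in the order of their median reaction energies; each gives that median and the median of how far the bonds have come at the saddle points: 357 steps of the kind a 1,3-dipolar cycloaddition of a nitrile sulfide to an alkyne: -75.0 kcal/mol, 18%; this step's own class, 35 steps: -6.7 kcal/mol, 46%; 35 steps of the kind a [2+2] cycloreversion of a beta-lactam to an alkene and an isocyanate: +13.6 kcal/mol, 66%. Eight of ten or more of the steps of this step's class keep within 2 points of its median; allow for as much on a next step of the class. This step's barrier is better taken from ωB97M-V/def2-TZVP, which on the same geometries gives 26.4 kcal/mol. At ωB97M-V/def2-TZVP the median reaction energy for the 1,3-dipolar cycloaddition of a nitrile sulfide to an alkyne would be about -83 kcal/mol in place of -75.0 kcal/mol.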